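The bonds to be made and broken are named by the atom labels of `CC(C)(N)[C:2](=[O:6])[CH:7](O)[OH:4]>>CC(C)(N)[CH:2]([OH:6])[C:7](O)=[O:4]`. The steps of one class all share one pattern of changing bonds between the same elements; in this step a carbon-hydrogen bond forms, a hydrogen-oxygen bond forms, a carbon-hydrogen bond breaks, a hydrogen-oxygen bond breaks, a carbon-oxygen single bond becomes a double bond and a carbon-oxygen double bond becomes a single bond; the members are steps that start from one molecule, taken from two public data sets and computed anew. In the steps of one class the same bonds change and the same ones share an atom; the members have at most 10 non-hydrogen atoms.

What is the starting molecule? The reactant `CC(C)(N)[C:2](=[O:6])[CH:7](O)[OH:4]` joins a ketone carbon directly to a geminal diol carbon. C2 carries the carbonyl oxygen O6 and a neighbouring carbon that bears an amino group and two methyl groups. C7 carries H7, the hydroxyl oxygen O4 with its H4, and a second hydroxyl group. All six reacting atoms belong to this one molecule.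

Which bonds change? Two hydrogens change partners. C7-H7 breaks and C2-H7 forms. O4-H4 breaks and O6-H4 forms. C2-O6 drops to a single bond, and C7-O4 rises to a double bond.

What do the reacting atoms form at the saddle point? There C2, H7, C7, O4, H4 and O6 form a ring of six atoms.

What is new in the product? The product `CC(C)(N)[CH:2]([OH:6])[C:7](=[O:4])O` is a carboxylic acid attached to a secondary alcohol carbon: C7 now bears the double-bonded O4 beside its second hydroxyl group, and C2 bears the former H7 and the hydroxyl group of O6 and the former H4.

Measured from the minimum at the reactant end of the path, the two barriers share one level, B3LYP-D3(BJ)/def2-SVP, which also gave geometries and harmonic frequencies; the gas counts as ideal, 1 atm, 298.15 K; in this class one molecule passes through the saddle point. From electronic to Gibbs free energy a barrier adds three changes: zero-point energy, thermal enthalpy, and entropy times minus the temperature. -3.0 kcal/mol: that is the correction of this step, whose barrier is 38.9 kcal/mol in electronic energy and 35.9 kcal/mol in free energy. Over 76 counted steps of the class: a median correction of -3.2 kcal/mol, -4.3 kcal/mol to -2.5 kcal/mol for four in five; this step's correction lies inside that range. With only the electronic barrier of a further step in hand: take off 3.2 kcal/mol, keep 1.1 kcal/mol as margin; at least four of five counted steps lay inside. What the median correction gives here, 35.7 kcal/mol, misses the computed 35.9 kcal/mol by 0.2 kcal/mol: inside the margin.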